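In the step from `C=CC[S@](C)=O` to `C=CCOSC`, how does the allyl group get from sulfur to oxygen, and what does that cost?

Start with the labelled structures, `C[S@@:5]([CH2:6][CH:4]=[CH2:7])=[O:9]>>C[S:5][O:9][CH2:7][CH:4]=[CH2:6]`. In the reactant, S5 carries a methyl group, the oxygen O9 and the methylene C6. C6 is bonded to C4, and C4 is drawn with a double bond to the terminal carbon C7. In the product, O9 sits between S5 and C7, and the double bond is drawn on the other side of C4. So the bookkeeping is short. C7-O9 forms. C6-S5 breaks. C4-C6 rises to a double bond. C7-C4 drops to a single bond. S5-O9 drops to a single bond. The methyl group on S5 is a spectator. Counting the reacting atoms S5, O9, C7, C4 and C6 gives a ring of five atoms at the transition state.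

Questions for the saddle point: how stretched is the old bond, how close is the new one, and has the allyl unit already evened out?

On distances, the calculation gives lengths of 2.07 Å for C7-O9 and 2.47 Å for C6-S5 at the transition state. For reference, the old bond starts with a C6-S5 distance of 1.89 Å at the reactant end of the path, and the new bond ends with a C7-O9 distance of 1.43 Å at the product end of the path.

Before any bond orders, a note on definitions: bond orders are Wiberg bond orders in the IAO basis and charges are IAO charges, at B3LYP-D3(BJ)/def2-SVP. For the allyl backbone the calculation gives a bond order of 1.47 for C4-C6 at the transition state and a bond order of 1.47 for C7-C4. The sulfur-oxygen link shows a bond order of 1.17 for S5-O9.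

Which of the two main bonds has changed further? By the calculation, C6-S5 has covered 56% of the way to its product bond order, while C7-O9 has covered 37% of the way to its product bond order. In the calculated picture, C6-S5 is further along than C7-O9 at the transition state. Where does that put the saddle point between the two ends? According to the calculation, the transition state is central, and the path runs in one stage.

What does the sulfur-oxygen unit do with its charge on the way? The calculation gives S5 with a charge of 1.03 e at the reactant end of the path and O9 with a charge of -0.86 e. At the saddle point it gives S5 with a charge of 0.67 e at the transition state and O9 with a charge of -0.69 e.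

Now the energies. Convention for these notes: what follows is free energy (low modes after Grimme, 1 atm) at B3LYP-D3(BJ)/def2-TZVP on geometries from B3LYP-D3(BJ)/def2-SVP in the gas phase wherever nothing else is named, with each barrier counted from the minimum at the reactant end of the path. How high is the climb? The calculation gives a barrier of 19.5 kcal/mol in free energy (low modes after Grimme, 1 atm) above the minimum at the reactant end of the path at B3LYP-D3(BJ)/def2-TZVP//B3LYP-D3(BJ)/def2-SVP in the gas phase. How much does this number depend on the method? By the calculations, the same saddle point gives a barrier in free energy (low modes after Grimme, 1 atm) above the minimum at the reactant end of the path in the gas phase of 12.9 kcal/mol at B3LYP-D3(BJ)/def2-SVP, 18.0 kcal/mol at M06-2X/def2-SVP, 24.7 kcal/mol at M06-2X/def2-TZVP, 22.7 kcal/mol at PBE0-D3(BJ)/def2-TZVP and 19.5 kcal/mol at B3LYP-D3(BJ)/def2-TZVP. And where does the step end? The calculation gives a reaction energy of 3.1 kcal/mol in free energy (low modes after Grimme, 1 atm) between the minima at the two ends of the path at B3LYP-D3(BJ)/def2-TZVP//B3LYP-D3(BJ)/def2-SVP in the gas phase.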